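Which groups sit on or next to the reacting atoms of `[CH2:2]=[O+:7][O-:8].O=[N+]([O-])/[CH:6]=[CH:3]/C1CC1>>O=[N+]([O-])[C@@H:6]1[O:8][O:7][CH2:2][C@H:3]1C1CC1`?

Take the three-atom partner, `[CH2:2]=[O+:7][O-:8]`. It is a chain of C2, O7 and O8. C2 is a methylene end: it carries two hydrogens and nothing else, and a double bond joins it to O7. O7 bears the positive formal charge. O8, the terminal atom of the chain, bears the negative one.

The other partner, `O=[N+]([O-])/[CH:6]=[CH:3]/C1CC1`, is an alkene whose doubly bonded carbons are C3 and C6. Each of these carries one hydrogen. C6 bears the nitro group, attached through its nitrogen. C3 bears the cyclopropyl group. That group is a three-membered carbon ring, and it stays whole in the product. Each alkene carbon thus carries one substituent besides its hydrogen, and the two substituents differ.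

The step drawn here, read from left to right, is a 1,3-dipolar cycloaddition of a carbonyl oxide to an alkene.

Which bonds change between the labelled atoms? Two bonds form. C2-C3 is a new bond, joining the methylene end to the carbon that bears the cyclopropyl group. O8-C6 is a new bond as well, joining the terminal oxygen to the carbon that bears the nitro group. Each end of the three-atom chain thus finds one carbon of the alkene. C2-O7 drops to a single bond. C3-C6 drops to a single bond. The link between the two oxygens stays, and no bond is marked as breaking.

What does the product look like? It holds a five-membered ring of three carbons and two neighbouring oxygens. Going round this ring, C6 is joined to O8, O8 to O7, O7 to C2, C2 to C3, and C3 to C6. The formal charges on O7 and O8 are gone, while those inside the nitro group remain. The nitro group and the cyclopropyl group now stand on neighbouring ring carbons, C6 and C3, and each of these two carbons keeps its hydrogen. C2 keeps its two hydrogens.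

What shape does the transition state between these two ends have? It is the endo one.

How far have C2-C3 and O8-C6 come at the saddle point, and where does that stand among steps of this class?

Counted from the complex of the two partners, the energies are electronic, at B3LYP-D3(BJ)/def2-SVP in the gas phase; how far a bond has come is measured by the share made of its change in Wiberg bond order from end to end of the path. 1.8 kcal/mol is the barrier, -58.7 kcal/mol the reaction energy. The saddle point has C2-C3 at 2.37 Å (bond order 0.24) and O8-C6 at 2.30 Å (bond order 0.20). 19%: so far, on the mean, the two forming bonds have come at the saddle point; over 66 steps of the class, computed alike, the median is 21%, and the middle eight tenths run from 17% to 27%: this step lies inside that span. Cut in two at their median reaction energy, -52.5 kcal/mol, these steps part so: the more downhill half has its saddle points at a median of 20%, the other half at 25%: in this class the bonds have come less far at the saddle points of the more downhill steps; this step is of the more downhill half. Three classes, computed alike and ordered by their median reaction energies, each with that median and, behind it, the median of how far the bonds have come at its saddle points: this step's own class, 66 steps: -52.5 kcal/mol, 21%; 675 steps of the kind a 1,3-dipolar cycloaddition of a diazo compound to an alkene: -23.3 kcal/mol, 34%; 386 steps of the kind a cheletropic loss of carbon monoxide from a cyclic ketone to a diene: +28.9 kcal/mol, 58%. Eight of ten or more of the steps of this step's class keep within 6 points of its median; allow for as much on a next step of the class; less far the more downhill that next step is. At the more reliable ωB97M-V/def2-TZVP the median reaction energy for the 1,3-dipolar cycloaddition of a diazo compound to an alkene would be about -31 kcal/mol in place of -23.3 kcal/mol.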